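I start with the drawing. `C[C:7]1=[CH:5]C[CH:2]=[CH:1]1.FC(F)[CH:6]=[O:9]>>C[C:7]1=[CH:1][C@@H:2]2C[C@H:5]1[C@@H:6](C(F)F)[O:9]2` The ring carbons C5 and C7 share one double bond, and C1 and C2 share the other. A ring methylene joins C5 and C2. The methyl group sits on C7. C7 gains no new bond of its own, but it is bonded to C5, and C5 is a reacting atom. The difluoromethyl group sits on C6, the aldehyde carbon, which is also a reacting atom.

Now the second diene: `c1ccc([C:7]2=[CH:5]C[CH:2]=[CH:1]2)cc1`. I see the same ring, with a phenyl group on C7 in place of methyl. The partner stays `FC(F)[CH:6]=[O:9]`. That is the one change, and it stands next to a reacting atom.

I fix the bonds. Two bonds form: C5-C6 and C2-O9. C6-O9 drops to a single bond. C5-C7 and C1-C2 drop to single bonds, and C7-C1 rises to a double bond. The reacting atoms form a ring of six atoms at the transition state, exo in both members.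

What would the group do? The forecaster reasoned that the difluoromethyl group would pull electron density out of the carbonyl. The forecaster pictured positive character gathering on C7, C1 and C2 at a polar transition state. A methyl group there should give modest release of electrons. A phenyl group should spread that charge into its own ring and raise the diene's donor orbital. The forecaster judged that conjugation in the starting diene would offset this only in part. The forecaster expected the phenyl member to have the lower barrier. It also guessed a size for the gap.

The level is ωB97M-V/def2-TZVP//B3LYP-D3(BJ)/def2-SVP in the gas phase, the energies are given in electronic energy and a barrier is counted from the separated molecules, unless something else is named. On the order of the two members, the blind forecast that the phenyl member would have the lower barrier holds: the barrier in electronic energy above the separated molecules at ωB97M-V/def2-TZVP//B3LYP-D3(BJ)/def2-SVP in the gas phase for the methyl member, 13.0 kcal/mol, is higher than that for the phenyl member, 11.0 kcal/mol. The blind forecast of 2.0 kcal/mol for the gap by which the phenyl member would lie below the other, both barriers taken in electronic energy above the separated molecules at ωB97M-V/def2-TZVP//B3LYP-D3(BJ)/def2-SVP in the gas phase, came out exactly right, which counts as a hit. Going from methyl to phenyl on C7, the barrier in electronic energy above the separated molecules at ωB97M-V/def2-TZVP//B3LYP-D3(BJ)/def2-SVP in the gas phase of the phenyl member lies 2.0 kcal/mol below that of the methyl member.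

Now the transition states. The changed group stands on C7, and C7 is bonded to C5. I take C5-C6 now. C5-C6 at the transition state of the phenyl member, 1.89 Å, is shorter than that bond at the transition state of the methyl member, 1.94 Å. Then I go to the other end of the diene, to C2-O9. C2-O9 at the transition state of the methyl member, 2.21 Å, is shorter than that bond at the transition state of the phenyl member, 2.28 Å.

Next, the progress of each bond. The bond orders are of Wiberg's kind, in the IAO basis, at B3LYP-D3(BJ)/def2-SVP. C5-C6 is further along than C2-O9 at the transition state of the methyl member, and at the transition state of the phenyl member, C2-O9 is less advanced than C5-C6. The two members are about the same in the share of its change in bond order that C5-C6 has made and the share of its change in bond order that C2-O9 has made, all at the transition state. On the position along the path, the transition state is central in both members.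

The step ends at `CC1=C[C@@H]2C[C@H]1[C@@H](C(F)F)O2` for methyl and at `FC(F)[C@@H]1O[C@H]2C=C(c3ccccc3)[C@@H]1C2` for phenyl. For these two ends, the reaction energy in electronic energy between the separate, relaxed molecules of the two sides at ωB97M-V/def2-TZVP//B3LYP-D3(BJ)/def2-SVP in the gas phase for the methyl member, -19.6 kcal/mol, and that for the phenyl member, -20.4 kcal/mol, are about the same.

One more pair of barriers to read. The barrier in electronic energy above the separated molecules at B3LYP-D3(BJ)/def2-SVP in the gas phase for the methyl member, 8.7 kcal/mol, is higher than that for the phenyl member, 5.0 kcal/mol.

Does the C2-O9 distance at the transition state go along with the barrier here?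

In this pair the lower barrier in electronic energy above the separated molecules at ωB97M-V/def2-TZVP//B3LYP-D3(BJ)/def2-SVP in the gas phase goes with the longer C2-O9 distance at the transition state.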